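Which bonds change in the step `F[C@H:5]([CH2:9][CH:2]=[CH2:6])[CH:3]=[CH2:1]>>F/[CH:5]=[CH:3]/[CH2:1][CH2:6][CH:2]=[CH2:9]`, what sits at the reacting atoms, and what barrier does the calculation give for it? C6-C1 has to be made and C9-C5 has to be broken. The step drawn here, read from left to right, is a Cope rearrangement. The reactant `F[C@H:5]([CH2:9][CH:2]=[CH2:6])[CH:3]=[CH2:1]` is an open chain of six carbons, running C1, C3, C5, C9, C2, C6. Its two carbon-carbon double bonds are C3-C1 and C6-C2, one at each end of the chain, and C1 and C6 are methylene ends. C5 and C9 stand between these double bonds, linked by the single bond C9-C5. C5 bears the fluorine, the one substituent in the molecule, and a single hydrogen; with C3 and C9 as its other neighbours, it is a stereocentre. C9 is a methylene group, and C3 and C2 each bear one hydrogen. C6-C1 forms and joins the two methylene ends. C9-C5 breaks, and this parts C5 from C9. C3-C1 and C6-C2 each drop to a single bond, and C5-C3 and C2-C9 each rise to a double bond. At the saddle point the reacting atoms form a ring of six atoms, in a boat shape. The product `F/[CH:5]=[CH:3]/[CH2:1][CH2:6][CH:2]=[CH2:9]` is a new open chain: C1 and C6 are now a linked pair of methylene groups, C5 bears the fluorine and one hydrogen on a double bond drawn with the fluorine and C1 on opposite sides, the stereocentre is gone, and C9 is a methylene end. Geometries from B3LYP-D3(BJ)/def2-SVP; on them electronic energies in the gas phase, barriers from the reactant at its lowest located minimum. This step's barrier is 41.8 kcal/mol at B3LYP-D3(BJ)/def2-SVP and 41.3 kcal/mol at B3LYP-D3(BJ)/def2-TZVP: it moves by -0.5 kcal/mol. Over 506 steps of the class, computed alike, that change has a median of -0.3 kcal/mol; its middle eight tenths run from -1.0 kcal/mol to +0.7 kcal/mol: this step lies inside that span. A small median move, -0.3 kcal/mol: on a next step of this class computed alike allow for 1.0 kcal/mol around the barrier at B3LYP-D3(BJ)/def2-SVP with the median added: so near the sum came to the barrier at B3LYP-D3(BJ)/def2-TZVP in eight of ten or more of these steps. On this step itself 41.8 kcal/mol with the median added gives 41.5 kcal/mol, 0.2 kcal/mol from the 41.3 kcal/mol at B3LYP-D3(BJ)/def2-TZVP: within that allowance. B3LYP-D3(BJ)/def2-TZVP puts this step's barrier too low: on the same geometries ωB97M-V/def2-TZVP gives 49.2 kcal/mol.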